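Notes to self on this step. Start with what is drawn: `[CH:2]#[N+:7][NH-:4].C[C:3]#[C:9]c1cc(F)cc(F)c1>>C[c:3]1[cH:2][n:7][nH:4][c:9]1-c1cc(F)cc(F)c1`. In the first reactant, C2 carries one hydrogen and is triple-bonded to N7, which bears the formal plus charge; N4, bonded to N7, carries one hydrogen and the formal minus charge. In the second reactant, the alkyne, C3 carries a methyl group and C9 carries a phenyl ring with two fluorines, each meta to the ring carbon bonded to C9.

The step drawn here, read from left to right, is a 1,3-dipolar cycloaddition of a nitrile imine to an alkyne.

Two bonds form, C2-C3 and N4-C9. So the hydrogen-bearing carbon C2 joins the methyl-bearing C3, and N4 joins the aryl-bearing C9. C2-N7, N7-N4 and C3-C9 are drawn in the reactants already and stay connected. Going round the drawn ring of the product gives C3, C2, N7, N4, C9 and back to C3. The drawn product has a five-membered ring with two neighbouring nitrogens and carries no formal charges. N7 carries no hydrogen in the product, while C2 and N4 each keep theirs. No bond to the methyl group or to the phenyl ring changes as drawn.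

Things to pin down along the path: where the saddle point sits and how high it stands. For the numbers, the level is B3LYP-D3(BJ)/def2-SVP in the gas phase, the energies are given in electronic energy and a barrier is counted from the complex of the two partners, unless something else is named. Also, by bond order is meant the Wiberg bond order in the IAO basis, by charge the IAO charge.

Where does the transition state lie? The transition state lies at 20% of the stretch of the path in which the bonds change.

How far apart do C2 and C3, and N4 and C9, stand along the path? Once 20% of the stretch of the path in which the bonds change lies behind, the electronic energy at B3LYP-D3(BJ)/def2-SVP in the gas phase has come to 13.6 kcal/mol above the complex of the two partners; C2-C3 measures 2.30 Å (bond order 0.24), N4-C9 measures 2.47 Å (0.17).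

How high is the barrier? The calculation gives a barrier of 13.6 kcal/mol at B3LYP-D3(BJ)/def2-SVP in the gas phase, in electronic energy, above the complex of the two partners. Beside it stands a barrier of 14.5 kcal/mol at ωB97M-V/def2-TZVP//B3LYP-D3(BJ)/def2-SVP in the gas phase, in electronic energy, above the complex of the two partners.

How far have the two forming bonds come at the transition state? The two forming bonds have made 16% of their change in bond order at the transition state, on average: by that measure (under 40% early, over 60% late) it is early; where it lies on the way, in per cent of the stretch, is another measure. The path runs in one stage.

What do C2-C3 and N4-C9 measure further along? Once 98% of the stretch of the path in which the bonds change lies behind, the electronic energy at B3LYP-D3(BJ)/def2-SVP in the gas phase has come to 81.4 kcal/mol below the complex of the two partners; C2-C3 measures 1.44 Å (bond order 1.26), N4-C9 measures 1.48 Å (1.13).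

The point at 98% of that stretch is not the path's end: its energy stands 19.0 kcal/mol above the minimum at the product end of the path. The step comes out with a reaction energy of -100.4 kcal/mol at B3LYP-D3(BJ)/def2-SVP in the gas phase, in electronic energy, between the minima at the two ends of the path.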